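How high is the barrier of this step, when one saddle point can be quoted as several different numbers?

Let us take it slowly, and begin with the drawing: `COC(=O)[c:9]1o[cH:2][cH:1][cH:3]1.COC(=O)OC[CH:7]=[O:5]>>COC(=O)OC[C@@H:7]1[C@:9]2(C(=O)OC)O[C@@H:2]([CH:1]=[CH:3]2)[O:5]1`. In `COC(=O)[c:9]1[cH:3][cH:1][cH:2]o1` the ring oxygen links C9 and C2. The ester group sits on C9, and C2 carries a hydrogen. In `COC(=O)OC[CH:7]=[O:5]` the carbonyl carbon C7 carries a hydrogen and a methylene group, which leads on to the carbonate group, and O5 is the carbonyl oxygen. Two bonds form, C9-C7 and C2-O5. C9-C3 drops to a single bond, C1-C2 drops to a single bond, C7-O5 drops to a single bond, and C3-C1 rises to a double bond. At the transition state the reacting atoms form a ring of six atoms, on an exo path.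

As drawn, from left to right, this step is a hetero-Diels-Alder reaction of a diene with a heterodienophile.

Before any calculation, what might one have guessed from these structures? The forecaster thought both partners were poor components for this process. It reasoned that the ring would have to give up its delocalization. It expected the ester group on C9 to make the ring a weaker electron donor toward the carbonyl. The forecaster judged the new single bonds to be strong, but it reasoned that the lost delocalization and the bicyclic framework would claw much of that back. The forecaster concluded that these losses would raise the barrier and that the reaction would still run downhill.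

Now to the calculation, and every energy needs its convention first: unless something else is named, barriers are counted from the separated molecules and given in electronic energy, in the gas phase, at ωB97M-V/def2-TZVP//B3LYP-D3(BJ)/def2-SVP. The calculation arrives at a barrier that comes to 21.2 kcal/mol in electronic energy above the separated molecules at ωB97M-V/def2-TZVP//B3LYP-D3(BJ)/def2-SVP in the gas phase. The blind forecast of 27.0 kcal/mol for the barrier in electronic energy above the separated molecules at ωB97M-V/def2-TZVP//B3LYP-D3(BJ)/def2-SVP in the gas phase turned out 5.8 kcal/mol too high.

That is one answer to your question, and the same saddle point carries other numbers, so let us go through them. Keep the structures and change the method.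

With the saddle point and the minima on both sides kept as optimised at B3LYP-D3(BJ)/def2-SVP, the barrier in electronic energy above the separated molecules in the gas phase comes to 19.5 kcal/mol at B3LYP-D3(BJ)/def2-SVP, 28.7 kcal/mol at B3LYP/6-31G(d), 20.3 kcal/mol at M06-2X/6-311+G(d,p), 25.7 kcal/mol at ωB97X-D/def2-TZVP and 21.2 kcal/mol at ωB97M-V/def2-TZVP. Now take the shifts one at a time. First, with B3LYP-D3(BJ)/def2-SVP as the reference, ωB97X-D/def2-TZVP//B3LYP-D3(BJ)/def2-SVP gives a barrier, counted from the separated molecules, that is 6.2 kcal/mol higher, in electronic energy in the gas phase. Then, with B3LYP-D3(BJ)/def2-SVP as the reference, B3LYP/6-31G(d)//B3LYP-D3(BJ)/def2-SVP gives a barrier, counted from the separated molecules, that is 9.2 kcal/mol higher, in electronic energy in the gas phase. Then again, with B3LYP-D3(BJ)/def2-SVP as the reference, M06-2X/6-311+G(d,p)//B3LYP-D3(BJ)/def2-SVP moves the barrier, counted from the separated molecules, by no more than 0.8 kcal/mol, in electronic energy in the gas phase: the two values count as about the same.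

The continuum media come last, one solvent at a time. The barrier, counted from the separated molecules, rises by 1.9 kcal/mol on the way from the gas phase into a conductor-like polarizable continuum model of toluene, at B3LYP-D3(BJ)/def2-SVP, in electronic energy, and the barrier, counted from the separated molecules, rises by 2.1 kcal/mol on the way from the gas phase into the SMD (solvation model based on density) continuum model of toluene, at B3LYP-D3(BJ)/def2-SVP, in electronic energy. For the second solvent, the barrier, counted from the separated molecules, rises by 3.5 kcal/mol on the way from the gas phase into a conductor-like polarizable continuum model of acetonitrile, at B3LYP-D3(BJ)/def2-SVP, in electronic energy, and the barrier, counted from the separated molecules, rises by 3.3 kcal/mol on the way from the gas phase into the SMD (solvation model based on density) continuum model of acetonitrile, at B3LYP-D3(BJ)/def2-SVP, in electronic energy.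

That leaves the question of where the step leads. The two sides differ by a 0.3 kcal/mol reaction energy in electronic energy between the separate, relaxed molecules of the two sides at ωB97M-V/def2-TZVP//B3LYP-D3(BJ)/def2-SVP in the gas phase. The blind forecast of -8.0 kcal/mol for the reaction energy in electronic energy between the separate, relaxed molecules of the two sides at ωB97M-V/def2-TZVP//B3LYP-D3(BJ)/def2-SVP in the gas phase turned out 8.3 kcal/mol too low. The path spans a 7.4 kcal/mol reaction energy in electronic energy between the minima at the two ends of the path at ωB97M-V/def2-TZVP//B3LYP-D3(BJ)/def2-SVP in the gas phase. The same path shows a 14.2 kcal/mol reaction energy in electronic energy between the minima at the two ends of the path at B3LYP-D3(BJ)/def2-SVP in the gas phase.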